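What does the drawing settle before any energy is known? Here it is: `Cl/[CH:8]=[CH:2]/[CH:6]=[CH2:7].Fc1ccc(C[CH:5]=[O:4])cc1>>Fc1ccc(C[C@@H:5]2[C@@H:8](Cl)[CH:2]=[CH:6][CH2:7][O:4]2)cc1`. A chlorine sits on C8, at one end of the four-carbon chain, and C7 at the other end is a methylene end. C5 is the aldehyde carbon, double-bonded to O4 and joined through a methylene group to the fluorinated ring.

As drawn, from left to right, this step is a hetero-Diels-Alder reaction of a diene with a heterodienophile.

What has to change? Two bonds must form, C8-C5 and C7-O4. C2-C6 rises to a double bond, while C8-C2, C6-C7 and C5-O4 each drop to a single bond. The path at issue is the exo one, and at its saddle point the reacting atoms form a ring of six atoms.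

The forecaster reasoned that the carbonyl would be a poor partner for this diene because the diene carried no strong donor. The forecaster thought the chlorine on C8 would do little to help the bond to C5. The forecaster judged the fluorophenylmethyl group on C5 to be a spectator. It expected a thermally demanding step. The forecaster reasoned that trading the carbonyl pi bond for a carbon-oxygen sigma bond would pay less than trading an alkene pi bond. It also expected the lost conjugation of the diene to trim the gain. The forecaster concluded that the product would lie downhill of the reactants.

How high is the saddle point, then? Unless something else is named, barriers are counted from the separated molecules and given in electronic energy, in the gas phase, at ωB97M-V/def2-TZVP//B3LYP-D3(BJ)/def2-SVP. The calculation arrives at a barrier of 24.0 kcal/mol above the separated molecules, in electronic energy at ωB97M-V/def2-TZVP//B3LYP-D3(BJ)/def2-SVP in the gas phase. The blind forecast of 30.0 kcal/mol for the barrier in electronic energy above the separated molecules at ωB97M-V/def2-TZVP//B3LYP-D3(BJ)/def2-SVP in the gas phase came out 6.0 kcal/mol too high.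

But a barrier above what? The two partners also form a complex, a minimum of its own. That start yields a barrier of 27.3 kcal/mol above the complex of the two partners, in electronic energy at ωB97M-V/def2-TZVP//B3LYP-D3(BJ)/def2-SVP in the gas phase. How far apart do the two zeros lie? Counted from the complex of the two partners the barrier in electronic energy at B3LYP-D3(BJ)/def2-SVP in the gas phase is 5.8 kcal/mol higher than counted from the separated molecules. The depth of the complex is no sharp number here: in a double-zeta basis close partners borrow each other's basis functions, and that lowers both the complex and the transition state by a few kcal/mol against the separated molecules.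

What happens when the geometries stay and the method changes? The geometry's own level gives a barrier of 16.9 kcal/mol above the separated molecules, in electronic energy at B3LYP-D3(BJ)/def2-SVP in the gas phase. Two other levels give a barrier of 17.0 kcal/mol above the separated molecules, in electronic energy at B3LYP-D3(BJ)/6-31G(d)//B3LYP-D3(BJ)/def2-SVP in the gas phase and a barrier of 22.0 kcal/mol above the separated molecules, in electronic energy at M06-2X/6-311+G(d,p)//B3LYP-D3(BJ)/def2-SVP in the gas phase. From B3LYP-D3(BJ)/def2-SVP to B3LYP-D3(BJ)/6-31G(d)//B3LYP-D3(BJ)/def2-SVP the barrier, counted from the separated molecules, moves by 0.1 kcal/mol: the two values count as about the same; both barriers are in electronic energy in the gas phase. From B3LYP-D3(BJ)/def2-SVP to M06-2X/6-311+G(d,p)//B3LYP-D3(BJ)/def2-SVP the barrier, counted from the separated molecules, rises by 5.1 kcal/mol; both barriers are in electronic energy in the gas phase.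

Where does the step lead? The calculation reaches a -27.0 kcal/mol reaction energy between the minima at the two ends of the path, in electronic energy at ωB97M-V/def2-TZVP//B3LYP-D3(BJ)/def2-SVP in the gas phase. The geometry's own level has a -24.4 kcal/mol reaction energy between the minima at the two ends of the path, in electronic energy at B3LYP-D3(BJ)/def2-SVP in the gas phase. The third figure is a -30.2 kcal/mol reaction energy between the separate, relaxed molecules of the two sides, in electronic energy at ωB97M-V/def2-TZVP//B3LYP-D3(BJ)/def2-SVP in the gas phase. The blind forecast of -15.0 kcal/mol for the reaction energy in electronic energy between the separate, relaxed molecules of the two sides at ωB97M-V/def2-TZVP//B3LYP-D3(BJ)/def2-SVP in the gas phase came out 15.2 kcal/mol too high.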